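`c1ccc(-c2nc(nnc2-c2ccccc2)SC[C:1]([N:9]2[CH2:3][CH2:4][N:6]([C@:7]3(C=CC=C4N=CNN43)C)[CH2:2][CH2:5]2)=[O:8])cc1`

The part that moves is the ring C2-C5-N9-C3-C4-N6 in this molecule: `c1ccc(-c2nc(nnc2-c2ccccc2)SC[C:1]([N:9]2[CH2:3][CH2:4][N:6]([C@:7]3(C=CC=C4N=CNN43)C)[CH2:2][CH2:5]2)=[O:8])cc1`. Follow the drawing from N6 through C2 and C5 to N9, then through C3 and C4 back to N6, and the ring closes. N9 carries C1, which bears O8 and an arm running through a sulfur atom to a triazine ring with phenyl groups, while N6 carries C7, a ring carbon that also holds a methyl group. What happens here is a piperazine ring passing out of its chair. The two minima are a chair and a twist-boat, and the chair is the one in which C7 on N6 is equatorial. The origin of both geometries and energies is the neural network potential OrbMol v2.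

The forecaster began with N9, reasoning that its acyl group left it nearly flat, with the lone pair shared with the carbonyl bearing O8, and that this amide plane should stay largely intact during the motion. The forecaster then judged that the C2-C5 and C3-C4 bridges had to pass through eclipsed arrangements, but that torsions about the flattened N9 cost less than those in an all-carbon ring, which put the barrier slightly below that of a plain carbocycle. At N6, the forecaster pictured C7 starting equatorial and comfortably staggered, then staying pseudo-equatorial as the pyramid adjusted. The forecaster still charged a small penalty for the methyl and ring branches of C7 pressing on the hydrogens of C2 and C4, partly offset by rotation about N6-C7 and easy flattening at N6. The thioether arm and the diaryl triazine were treated as spectators, though the forecaster allowed that in the gas phase they could fold and blur the energy a little. The twist-boat was then placed as a true but shallow minimum above the chair, with the half-chair-like barrier roughly as far again above that.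

What did the calculation find for the cost of this move? Gas-phase electronic energy is meant, measured from the starting minimum. The path from the chair crosses a barrier of 8.4 kcal/mol. One starting conformer lies behind the barrier. The guess for the barrier, 9.8 kcal/mol, came out 1.4 kcal/mol too high. The end lies 6.0 kcal/mol above the start. That leaves a return barrier of 2.4 kcal/mol. On end minus start the forecaster said 5.2 kcal/mol, which is 0.8 kcal/mol too low. The step stops short of the inverted chair, which was not calculated. In the chair the ring's puckering amplitude is 0.58 Å, at the top of the barrier 0.63 Å, in the twist-boat 0.76 Å. The total of the bond angles around N9 is about 355° in the chair, 359° at the top of the barrier and about 360° in the twist-boat. The twist about N9-C1 (zero when flat) is about 10° at the top of the barrier. The potential approximates ωB97M-V with def2-TZVPD.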